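I take the step as drawn: `C1C([c:6]2nc3c(C(=O)Nc4ccc(cc4)F)cnn3[c:4](O)[cH:1]2)CCNC1.[CH3:7]>>C1NCCC(C1)[C:6]1[C@H:1]([C:4](n2c(N=1)c(C(=O)Nc1ccc(cc1)F)cn2)O)[CH3:7]`. The forecaster reasoned that a methyl radical was meeting a fused and electron-poor ring system. The change drawn is an addition of a small carbon radical to a carbon of a six-membered aromatic ring.

I read the structures now. C1 carries the only hydrogen on the six-membered ring. C4 bears the hydroxyl group. C6 bears the piperidine ring. C7 is the methyl carbon. The new bond is C1-C7. C4-C1 and C1-C6 drop to single bonds. In the product C6 is double-bonded to the ring nitrogen, and C4 carries the unpaired electron.

Next, the forecaster's case. The forecaster expected the radical at C4 to be well stabilised. It reasoned that the lone pairs of the hydroxyl oxygen and the bridgehead nitrogen would help there. It also expected the unpaired electron to spread into the pyrazole ring. The forecaster judged C1 to be an enol-like carbon with high electron density. The forecaster assumed that a nearly neutral methyl radical would get small polar help. The forecaster argued that the barrier should come down to disturbing the ring against gaining a new carbon-carbon bond. The forecaster reasoned that this ring was less aromatic than benzene, so the cost should be moderate. It expected this site to be more reactive than benzene. The forecaster expected an early transition state, and that should keep the forming C1-C7 bond long.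

I turn to the calculation. I fix the setting: gas-phase electronic energy, with barriers counted from the isolated molecules. The neural network potential OrbMol v2 gave structures and energies.

The height comes first. The calculation finds a 10.1 kcal/mol barrier. The blind forecast of 7.0 kcal/mol for the barrier lay 3.1 kcal/mol too low. A single initial conformer underlies the barrier.

I commit to the overall energy next. Across the step I note a reaction energy of -12.7 kcal/mol between the separated, relaxed molecules of the two sides.

Now the two ring bonds at C1. I write down C4-C1 at 1.37 Å at the path's start and C1-C6 at 1.42 Å in the path's first minimum. Next come C4-C1 at 1.39 Å at the transition state and C1-C6 at 1.45 Å in the transition state. I set beside them C4-C1 at 1.49 Å at the path's product end and C1-C6 at 1.52 Å at the path's product end.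

The new bond comes last. I record C1-C7 at 1.55 Å in the path's last minimum. The distance I want is C1-C7 at 2.16 Å at the saddle point. The guess of 2.29 Å for C1-C7 lay 0.13 Å too long. The potential aims to copy ωB97M-V with def2-TZVPD. To match DFT on like steps, the energy of the separated reactants was raised by four tenths of a kcal/mol.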